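`COc1cccc(/[N:8]=[CH:9]/[CH:4]=[CH:7]\[O:3][C:2](C)=O)c1`

The bonds at issue, N8-C2 and O3-C2, belong to the reaction `COc1cccc(/[N:8]=[CH:9]/[CH:4]=[CH:7]\[O:3][C:2](C)=O)c1>>COc1cccc([N:8](/[CH:9]=[CH:4]\[CH:7]=[O:3])[C:2](C)=O)c1`. The step drawn here, read from left to right, is a 1,5-shift of an acyl group from oxygen to nitrogen. On the product side N8-C2 is new, and O3-C2 is gone. The reactant, `COc1cccc(/[N:8]=[CH:9]/[CH:4]=[CH:7]\[O:3][C:2](C)=O)c1`, is an open chain running N8, C9, C4, C7, O3, with an aryl ring on N8 at one end and an acetyl group on O3 at the other. The ring is a phenyl ring bearing a methoxy group meta to N8. N8 is an imine nitrogen, doubly bonded to C9, and the ring and C4 are drawn trans across N8-C9. C9 and C4 each carry one hydrogen and are joined by a single bond. C4-C7 is a double bond, drawn with C9 and O3 cis, and C7 carries one hydrogen beside O3. The unit around O3 is an enol ester: O3 is singly bonded to C7 and to C2, and C2 bears a methyl group and a doubly bonded oxygen. The product, `COc1cccc([N:8](/[CH:9]=[CH:4]\[CH:7]=[O:3])[C:2](C)=O)c1`, is an enamide with an aldehyde at the end of its chain. N8 is singly bonded to three carbons, namely C9, C2 and the ring carbon, and the acetyl group on it forms an amide. N8-C9 drops to a single bond and C9-C4 rises to a double bond, drawn with N8 and C7 cis. C4-C7 drops to a single bond and C7-O3 rises to a double bond, and O3 is the aldehyde oxygen, bonded to C7 alone. Electronic energies in the gas phase are used throughout; reaction energies are differences between the reactant and the product, each at its lowest located minimum; both levels are run on one set of geometries, from B3LYP-D3(BJ)/def2-SVP. This step's reaction energy is -2.6 kcal/mol at B3LYP-D3(BJ)/def2-SVP and -1.9 kcal/mol at ωB97M-V/def2-TZVP; that is a shift of +0.7 kcal/mol. For this class (156 counted steps), the median shift is +2.6 kcal/mol and eight of ten fall between +0.7 kcal/mol and +3.4 kcal/mol; among those counted, this step lies at the lower end of that span. On a further step of the class, add 2.6 kcal/mol to its reaction energy at B3LYP-D3(BJ)/def2-SVP to estimate the one at ωB97M-V/def2-TZVP, give or take 1.9 kcal/mol, that span's farthest reach from its median; such a margin covers the move from one level to the other and says nothing of the error left at the second; 1.9 kcal/mol of margin on a median of 2.6 kcal/mol is more than half: what carries to a further step is the direction of the shift more than its size. This step by the rule: -2.6 kcal/mol plus 2.6 kcal/mol comes to 0.0 kcal/mol; the calculation at ωB97M-V/def2-TZVP has -1.9 kcal/mol, 1.9 kcal/mol away, inside the margin; if the 2.6 kcal/mol is left out, the gap comes to 0.7 kcal/mol, which is less: this step fares better without the rule.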